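How far is the reaction energy of this step corrected, and what margin do I keep on a further step of the same kind?

Take the groups around the reacting atoms in `COC(=O)c1ccc(/[C:5]([CH3:8])=[CH:6]/[C:9](C)=[O:2])cc1>>COC(=O)c1ccc([C:5](=[CH2:8])/[CH:6]=[C:9](/C)[OH:2])cc1`. H8 is one of the three hydrogens of the methyl group on C5, whose carbon is C8, and O2 is the carbonyl oxygen on C9. As drawn, from left to right, this step is a [1,5] sigmatropic shift of hydrogen from a methyl group, cis to the carbonyl group, to the oxygen of an enone or enal, giving a dienol.

On the left stands the enone, a methyl ketone whose alkene carbon C6 carries one hydrogen. On the right stands the dienol, with a hydroxyl group on C9 and a terminal methylene at C8. Each side is one molecule, and the two are isomers.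

H8-O2 forms and H8-C8 breaks. Between those two ends the carbon chain changes its drawn bonds one by one. C5-C8 rises to a double bond. C5-C6 drops to a single bond. C6-C9 rises to a double bond. C9-O2 drops to a single bond. On the right, the double bonds C5-C8 and C6-C9 flank the single bond C5-C6, and these make up the diene of the dienol.

Beyond this chain, C5 carries a benzene ring. That ring bears a methyl ester in the position para to C5. C9 carries a methyl group of its own.

Geometries, harmonic frequencies and energies are all computed at B3LYP-D3(BJ)/def2-SVP in the gas phase; both reaction energies are taken between the reactant and the product, each at its lowest located minimum, the reactant side's energy being taken off the product side's; in this class one molecule becomes another. The correction of this step is +0.6 kcal/mol: its reaction energy is 9.8 kcal/mol in electronic energy and 10.4 kcal/mol with zero-point energy. Every vibration keeps some energy even at absolute zero, its zero-point energy; no molecule is gained or lost here, so the correction reflects stiffer or softer vibrations, not more or fewer of them. Taking every class together, over 14,077 computed steps in which one molecule becomes another, none larger than 26 non-hydrogen atoms, the median correction is 0.0 kcal/mol, four in five from -0.9 kcal/mol to +1.8 kcal/mol; without a class to go by, the estimate is the electronic reaction energy itself, give or take 1.8 kcal/mol. Set apart as this class, 153 counted steps show a median correction of +0.8 kcal/mol, with +0.5 kcal/mol to +1.0 kcal/mol for four in five; this step's own correction lies inside that range. The class's rule gives a further step's reaction energy with zero-point energy as its electronic reaction energy plus 0.8 kcal/mol, give or take 0.3 kcal/mol, as far as that range reaches from the median; the margins told here describe the correction's spread, not the reaction energy's accuracy. Worked on this step, the rule by the count of molecules keeps 9.8 kcal/mol; computed: 10.4 kcal/mol; 0.6 kcal/mol apart, inside the count's margin of 1.8 kcal/mol. With the class known, 9.8 kcal/mol plus 0.8 kcal/mol comes to 10.6 kcal/mol, which leaves 0.2 kcal/mol to the computed 10.4 kcal/mol, inside the class's margin of 0.3 kcal/mol; of the two the class's rule lands nearer.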